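Which bonds are made and broken, named by atom label, in `C[C:7](C(N)[CH2:6][OH:4])=[O:5]>>C[CH:7](C(N)[CH:6]=[O:4])[OH:5]`? The bonds that change in this step: a carbon-hydrogen bond forms, a hydrogen-oxygen bond forms, a carbon-hydrogen bond breaks, a hydrogen-oxygen bond breaks, a carbon-oxygen single bond becomes a double bond and a carbon-oxygen double bond becomes a single bond; the members of its class, steps that start from one molecule, drawn from two public data sets and recomputed here, share this pattern. Membership goes by the changing bonds and by which of them share an atom, not by what else the molecule bears; the largest member has 10 non-hydrogen atoms.

Two bonds have to be made, C7-H6 and O5-H4, and two have to be broken, C6-H6 and O4-H4. The reactant, `C[C:7](=[O:5])C(N)[CH2:6][OH:4]`, is an open chain of four carbons with no formal charge. At one end stands a methyl group, bonded to the ketone carbon C7, which bears O5 as its carbonyl oxygen. Then comes a carbon with an amino group and one hydrogen. At the other end stands C6, which bears H6, another hydrogen and the hydroxy oxygen O4, and H4 sits on O4. In this structure neither C7 nor O5 bears a hydrogen. H6 ends on C7 and H4 ends on O5, while C6-O4 rises to a double bond and C7-O5 drops to a single bond. At the saddle point the reacting atoms C6, H6, C7, O5, H4 and O4 form a ring of six atoms. The product, `C[CH:7]([OH:5])C(N)[CH:6]=[O:4]`, is an aldehyde at C6, where one hydrogen remains and O4 is the carbonyl oxygen, and a secondary alcohol at C7, which now bears the former H6 and the hydroxy group of O5 and the former H4.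

Measured from the minimum at the reactant end of the path, the two barriers share one level, B3LYP-D3(BJ)/def2-SVP, which also gave geometries and harmonic frequencies; the gas counts as ideal, 1 atm, 298.15 K; in this class one molecule passes through the saddle point. To the electronic barrier are added the changes in zero-point energy and thermal enthalpy and the entropy term, which is minus the temperature times the change in entropy. This step's barrier is 53.3 kcal/mol in electronic energy and 50.2 kcal/mol in free energy: a correction of -3.1 kcal/mol. Four in five of 76 counted steps of the class show a correction from -4.3 kcal/mol to -2.5 kcal/mol, median -3.2 kcal/mol; this step's correction lies inside that range. To estimate a further step of this class, take 3.2 kcal/mol off its electronic barrier and expect to be within 1.1 kcal/mol, as for at least four in five counted steps. The rule's answer for this step is 50.1 kcal/mol, the calculated barrier 50.2 kcal/mol; they part by 0.1 kcal/mol: inside the margin.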